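The formyl member: `C[S@:9]([CH2:3][C:2](C=O)=[CH2:7])=[O:4]>>C[S:9][O:4][CH2:7][C:2](C=O)=[CH2:3]`. The acetoxymethyl member: `CC(=O)OC[C:2](=[CH2:7])[CH2:3][S@@:9](C)=[O:4]>>CC(=O)OC[C:2]([CH2:7][O:4][S:9]C)=[CH2:3]`.

As drawn, from left to right, either reaction is a [2,3]-sigmatropic rearrangement of an allylic sulfoxide or selenoxide (the Mislow-Evans type).

Same in both: a methyl sulfoxide whose sulfur, S9, carries the methyl group, the oxygen O4 and the allylic methylene C3. C3 is bonded to C2, and C2 is double-bonded to the terminal methylene C7. The reacting chain runs O4, S9, C3, C2, C7, and its two ends are the atoms that join. C7-O4 forms and C3-S9 breaks. As drawn, C2-C3 rises to a double bond, C7-C2 drops to a single bond, and S9-O4 drops to a single bond. The one change between the members is the group on C2. In the formyl member it is a formyl group, its carbon bonded straight to C2. In the acetoxymethyl member it is a methylene bonded to C2, with an acetate oxygen on that methylene. C2 forms and breaks no bond as drawn, and it is bonded to both C3 and C7, so the group stands next to atoms that do. Each product is an allylic sulfenate ester: O4 links S9 to C7, S9 keeps its methyl, C3 is the terminal methylene, and the group stays on C2. The stereocentre drawn at S9 is gone in both products.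

The energies at both levels rest on the geometries optimised at B3LYP-D3(BJ)/def2-SVP; all barriers here are electronic energies in the gas phase; gaps of 1.0 kcal/mol or less are left uncalled; both members' barriers are counted from the reactant at its lowest located minimum. At M06-2X/def2-TZVP the calculation gives 23.5 kcal/mol for the formyl member and 28.9 kcal/mol for the acetoxymethyl member, a gap of 5.4 kcal/mol with the formyl member as the lower. The barriers at ωB97M-V/def2-TZVP are 24.2 kcal/mol for the formyl member and 29.2 kcal/mol for the acetoxymethyl member: the two lie 5.0 kcal/mol apart, and the formyl member has the lower barrier. The change from M06-2X/def2-TZVP to ωB97M-V/def2-TZVP moves the formyl member's barrier by +0.7 kcal/mol and the acetoxymethyl member's by +0.3 kcal/mol; the gap, the acetoxymethyl member's barrier less the formyl member's, goes from +5.4 kcal/mol to +5.0 kcal/mol: a move of 0.4 kcal/mol. Across 131 counted pairs of 119 reactions in this class, by size, the median move is 0.6 kcal/mol for a barrier and 0.2 kcal/mol for a gap, and eight gaps of ten move by 0.4 kcal/mol or less; where the gap is called at M06-2X/def2-TZVP, in 78 pairs, the order holds at ωB97M-V/def2-TZVP in 75, turns in none and is too close to call in 3; this pair is among those counted. When a further pair of the class is taken up, the estimate of the gap at ωB97M-V/def2-TZVP is the gap at M06-2X/def2-TZVP, to within 0.4 kcal/mol in eight cases of ten; against a gap's 0.2 kcal/mol, a barrier's own median move is 0.6 kcal/mol: twice as much or more; these numbers are on the change of level alone, not on how true either level is. For this pair the gap's move is 0.4 kcal/mol: within the 0.4 kcal/mol that covers eight cases of ten; the pair's order holds: the formyl member has the lower barrier at M06-2X/def2-TZVP and at ωB97M-V/def2-TZVP.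

How often such an estimate holds was counted on some computed cases of the class; for further cases it may hold less often.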